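What barrier does the step `Fc1ccccc1[S@@:9]([S:4][CH3:2])=[O:7]>>[CH2:2]=[S:4].Fc1ccccc1[S:9][OH:7]` have in two kinds of calculation, and what does that say for a next step of its class? In the reactant, S9 bears the doubly bonded oxygen O7, the sulfur S4 and a phenyl ring, and that ring carries fluorine on the carbon next to the one bonded to S9. S4 bears a methyl group, whose carbon is C2, and H2 is one of the three hydrogens on C2. As drawn, from left to right, this step is a syn elimination of a thiosulfinate over five centres, giving a thiocarbonyl compound and a sulfenic acid. Between reactant and products, the H2-C2 bond breaks, the H2-O7 bond forms and the S4-S9 bond breaks, while C2-S4 rises to a double bond. What is new in `[CH2:2]=[S:4]` is that double bond, with two hydrogens on C2 and S4 bearing C2 alone. What is new in `Fc1ccccc1[S:9][OH:7]` is the former H2 on O7, and O7 is now singly bonded to S9. Both barriers are electronic energies in the gas phase, counted from the reactant at its lowest located minimum, on geometries from B3LYP-D3(BJ)/def2-SVP. +11.4 kcal/mol: by so much this step's barrier moves from B3LYP-D3(BJ)/def2-SVP, 17.9 kcal/mol, to ωB97M-V/def2-TZVP, 29.3 kcal/mol. The moves of 96 steps computed alike in its class have the median +10.6 kcal/mol; the middle eight tenths reach from +9.5 kcal/mol to +11.8 kcal/mol: this step lies inside that span. What carries over to a next step computed alike is the barrier at B3LYP-D3(BJ)/def2-SVP plus the class's median, with an allowance of 1.2 kcal/mol, as an estimate of the barrier at ωB97M-V/def2-TZVP: no fewer than eight of ten counted steps lay within the allowance. With nothing added this step's barriers at B3LYP-D3(BJ)/def2-SVP and at ωB97M-V/def2-TZVP lie 11.4 kcal/mol apart; the median puts the sum at 28.5 kcal/mol, a distance of 0.8 kcal/mol: within the allowance. This step is one of the 96 steps counted.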